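Look at what surrounds the reacting atoms in `c1cc2[nH]ccc2c(c1)[C:4](=[CH2:3])c1cc(C)nc2ccccc21.[C:9](C)(C)C>>c1ccc(c2c1[nH]cc2)[C:4](c1c2c(nc(c1)C)cccc2)[CH2:3][C:9](C)(C)C`. C4 carries two ring systems, a quinoline with a methyl group on it and an indole, and it is doubly bonded to C3. C3 is a methylene carbon, with two hydrogens and nothing else on it. And C9? That is the central carbon of the tert-butyl radical, with three methyl groups around it. The drawing shows an attack of a carbon radical on the unsubstituted end of a vinyl arene.

Which bonds have to change? One bond forms, C3-C9. Nothing breaks as drawn, and C3-C4 becomes a single bond. In the product as drawn, the radical centre sits on C4, between the two ring systems.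

What do you ask of the transition state? How close has C9 come to C3 there, and how far has C3-C4 stretched? Keep the reactant in mind: it has a C3-C4 distance of 1.33 Å at the path's reactant end. The calculation finds a C3-C9 length of 2.35 Å at the saddle, with C3-C4 of length 1.36 Å in the transition structure beside it. And the closing picture? Here you read a C3-C9 distance of 1.55 Å in the path's last minimum and a C3-C4 distance of 1.50 Å at the path's end.

Now the energies. For every one of them, barriers start from the complex of the two partners, in gas-phase electronic energy. The origin of both energies and geometries is OrbMol v2, a neural network potential. How high is the climb to the transition state? In the calculation, this step has a barrier that comes to 4.7 kcal/mol. Where does the step end? The computed step carries a reaction energy of -29.7 kcal/mol between the minima at either end. The barrier starts from a single conformer and arrangement of the partners, and a lower one is not ruled out. The potential imitates ωB97M-V in def2-TZVPD.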